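The first thought on seeing `C[Si](C)(C)O[C:8](=[CH2:4])[O:5][CH2:6]/[CH:1]=[CH:9]/C(F)(F)F>>C[Si](C)(C)O[C:8]([CH2:4][C@H:9](C(F)(F)F)[CH:1]=[CH2:6])=[O:5]` goes to the trimethylsilyloxy group on C8. The step drawn here, read from left to right, is a Claisen-type [3,3]-sigmatropic rearrangement of an allyl vinyl or allyl aryl ether, sulfide or amine. In the drawn reactant, C8 is double-bonded to C4 and single-bonded to O5. O5 is joined to C6, C6 is joined to C1, and C1 is double-bonded to C9, the carbon that carries the trifluoromethyl group. The reacting atoms C4, C8, O5, C6, C1 and C9 form a ring of six atoms. C4-C9 forms and O5-C6 breaks. C8-O5 rises to a double bond and C6-C1 rises to a double bond, while C4-C8 drops to a single bond and C1-C9 drops to a single bond. The product therefore has a carbonyl group at C8 that still bears the silyloxy group, a methylene carbon C4 between C8 and C9, and a terminal alkene between C1 and C6.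

The forecaster reasoned that the silyloxy group should push electron density into C4 and that the forming carbon-carbon bond should come easily. To the forecaster the trifluoromethyl group should make C9 electron-poor, which should help the nucleophilic C4 close onto it; this premise is probably mistaken, since such a group usually makes the far carbon, here C1, the electrophilic end of the alkene. The forecaster reasoned that a weak carbon-oxygen single bond would be traded for a strong carbonyl and a carbon-carbon bond, and it expected a strongly exothermic step. The forecaster expected the donor on C8 to bring the barrier well below that of a plain allyl vinyl ether. It reasoned that the electron-poor alkene should trim the barrier a little further. The forecaster reasoned that the supposed match of donor and acceptor should make the forming C4-C9 distance a bit shorter than in an unpolarized case. It expected the stretch of O5-C6 to stay moderate. The forecaster concluded that the strong exothermicity and these two distances should place the transition state early on the path.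

What kind of point does the calculation locate between the two structures? The saddle point has a single imaginary frequency of 512i cm-1, and the path runs in one stage. At the saddle point the six atoms of the ring lie roughly as in the chair form of cyclohexane.

How high does that point lie? For the energies, unless the sentence names something else, read every energy as electronic energy at ωB97M-V/def2-TZVP on geometries from B3LYP-D3(BJ)/def2-SVP in the gas phase and every barrier as measured from the reactant at its lowest located minimum. The climb to the saddle point comes out as a 24.7 kcal/mol barrier in electronic energy above the reactant at its lowest located minimum at ωB97M-V/def2-TZVP//B3LYP-D3(BJ)/def2-SVP in the gas phase. The blind forecast of 21.0 kcal/mol for the barrier in electronic energy above the reactant at its lowest located minimum at ωB97M-V/def2-TZVP//B3LYP-D3(BJ)/def2-SVP in the gas phase proved 3.7 kcal/mol too low. Beyond the saddle point, the step ends with a reaction energy of -36.1 kcal/mol in electronic energy between the reactant and the product, each at its lowest located minimum at ωB97M-V/def2-TZVP//B3LYP-D3(BJ)/def2-SVP in the gas phase.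

Next come the two bonds that the drawing marks as changing, starting with the new carbon-carbon bond. The optimised saddle point has C4-C9 at 2.39 Å at the transition state; the forecast of 2.20 Å for C4-C9 proved 0.19 Å too short. The path then ends with C4-C9 at 1.54 Å at the product end of the path. The carbon-oxygen bond on the other side of the ring begins with O5-C6 at 1.43 Å at the reactant end of the path. The saddle point has O5-C6 at 1.82 Å at the transition state. The forecast of 1.95 Å for O5-C6 proved 0.13 Å too long, which counts as a hit. The motion across the saddle point can be read from the imaginary mode: of the stretching of the two forming and breaking bonds in the imaginary mode, O5-C6 makes up 73%.

What do the electrons do at the two ends of the breaking bond? For this and for the bonds of the ring, the bond orders are of Wiberg's kind, in the IAO basis and the charges are IAO charges, at B3LYP-D3(BJ)/def2-SVP. The oxygen end has O5 with a charge of -0.36 e at the reactant end of the path and O5 with a charge of -0.43 e at the transition state. The carbon end has C6 with a charge of -0.04 e at the reactant end of the path and C6 with a charge of -0.10 e at the transition state.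

The bond orders then complete the view of the ring. The saddle point has C4-C9 with a bond order of 0.27 and O5-C6 with a bond order of 0.51. Two further bonds of the ring show C8-O5 with a bond order of 1.29 and C6-C1 with a bond order of 1.31. The remaining two bonds of the ring show C4-C8 with a bond order of 1.47 and C1-C9 with a bond order of 1.56.

How far has the reaction come at this point? C4-C9 has made 28% of its change in bond order, and O5-C6 has made 45% of its change in bond order. The two forming and breaking bonds have made 37% of their change in bond order on average, with a synchronicity of 0.77 at the transition state. On the place of the saddle point along the path, the blind forecast that the transition state would be early holds: this is an early transition state.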